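`[Au+:3]<-1(<-[P:2](C(C)(C)C)(C(C)(C)C)C)<-[C:5](c2c([NH2:1])c(-c3ccc(C(NCc4ccccc4)=O)[nH]3)cc(OC)c2)#[C:4]1C`

Next to the gold atom Au3 sit the phosphorus atom P2 and the triple bond C5-C4, held side-on, as the step shows: `[Au+:3]<-1(<-[P:2](C(C)(C)C)(C(C)(C)C)C)<-[C:5](c2c([NH2:1])c(-c3ccc(C(NCc4ccccc4)=O)[nH]3)cc(OC)c2)#[C:4]1C>>[Au:3](<-[P:2](C)(C(C)(C)C)C(C)(C)C)[C:5]1c2c([NH2+:1][C:4]=1C)c(cc(c2)OC)-c1[nH]c(cc1)C(=O)NCc1ccccc1`. At the start Au3 bears di-tert-butylmethylphosphine. At the far end of the triple bond, C4 carries a methyl group. C5 carries a benzene ring, and the ring carbon neighbouring that attachment point bears the amino nitrogen N1. The same benzene ring also holds a methoxy group and a pyrrole, and the pyrrole in turn carries an amide with a benzyl group on its nitrogen. As drawn, C4-N1 forms while Au3-C4 breaks. The step is the closure of a five-membered ring by a neighbouring heteroatom on a gold-bound alkyne. The system carries one positive charge overall, and the counterion was left out. The origin of the structures and energies is a neural network potential named OrbMol v2. In the drawn product, Au3 sits on C5 and P2 alone, N1 carries the positive charge, and the new ring is an indole frame with the methyl group on C4.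

The drawing leaves the path itself open. How far apart are C4 and N1 at the saddle? Does Au3 let go of C4 early or late? C4-N1 is 2.32 Å in the transition structure and 1.51 Å in the second minimum. At the transition state Au3-C4 measures 2.71 Å; it is 2.30 Å in the first minimum and 3.07 Å in the second minimum. How far does Au3 move onto C5, and what becomes of the triple bond? Au3-C5 is 2.31 Å in the first minimum, 2.11 Å at the saddle point and 2.06 Å in the second minimum. C5-C4 passes from 1.22 Å through 1.25 Å in the transition structure to 1.33 Å. What happens to the angle at C5, and does the axis through P2 and Au3 stay straight? At the transition state the angle Au3-C5-C4 comes to 105°; it is 74° in the first minimum and 128° in the second minimum; at the saddle point the angle P2-Au3-C5 is 174°, in the second minimum 179°.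

How much energy does the step cost, and how much does it return? OrbMol v2 approximates ωB97M-V/def2-TZVPD, and a small network trained at this level on similar steps corrected its electronic energies. Zero-point energy is left out of the electronic energies. The zero is the first minimum, in gas-phase electronic energy. The way from the first minimum to the transition state climbs a 14.3 kcal/mol barrier. The path started from one starting conformer. The second minimum sits 8.8 kcal/mol below the first.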